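Nothing here goes on trust, so start with the drawing: `C/[CH:7]=[CH:5]/[N-:4][N+:8]#[C:1]c1ccccc1F>>C[C@H:7]1[CH:5]=[N:4][N:8]=[C:1]1c1ccccc1F`. On the left, the chain runs C1, N8, N4, C5, C7. C1 bears a phenyl ring with a fluorine on the ring carbon next to the point of attachment, and it is triply bonded to N8. N8 carries the formal positive charge and N4, its neighbour, the formal negative charge. N4 is bonded to C5, which bears one hydrogen and is double-bonded to C7. C7 carries the methyl group and one hydrogen. C1 and C7 stand at the two ends of this chain, and in the left-hand structure no bond joins them.

One bond forms as drawn: C1-C7. The right-hand structure holds a five-membered ring with two adjacent nitrogen atoms in it, and neither nitrogen has a formal charge there. Three other bonds are drawn differently on the two sides: C1-N8 is triple on the left and double on the right, C5-C7 is double on the left and single on the right, and N4-C5 is single on the left and double on the right.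

The step drawn here, read from left to right, is a 1,5-electrocyclisation of an N-vinyl nitrile imine.

Next, the terms of the account: what follows is electronic energy at B3LYP-D3(BJ)/def2-SVP in the gas phase, with each barrier counted from the minimum at the reactant end of the path, wherever nothing else is named. For the bonds, by bond order is meant the Wiberg bond order in the IAO basis, by charge the IAO charge. Along the path the bonds change in one stage.

Only the bond C1-C7 closes the ring, so the distance between these two atoms is the thing to check. Where do C1 and C7 stand near the start of the stretch? At 2% of the stretch of the path in which the bonds change, the electronic energy at B3LYP-D3(BJ)/def2-SVP in the gas phase is 14.4 kcal/mol above the minimum at the reactant end of the path, with C1-C7 at 2.73 Å (bond order 0.12).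

Now the top of the climb, which has to be located and not assumed. Where does the transition state lie? The transition state comes at 32% of the stretch of the path in which the bonds change. How far has the bond change come there? Judged by how far the bond change has come at the transition state, 25% (under 40% early, over 60% late), the transition state is early; the per cent of the stretch says where it lies on the way, which is another measure. How high is the barrier? The climb comes out as a barrier of 17.9 kcal/mol above the minimum at the reactant end of the path, in electronic energy at B3LYP-D3(BJ)/def2-SVP in the gas phase. Beside that stands a barrier of 13.6 kcal/mol above the minimum at the reactant end of the path, in electronic energy at ωB97M-V/def2-TZVP//B3LYP-D3(BJ)/def2-SVP in the gas phase. And what do C1 and C7 show at the transition state? At 32% of the stretch of the path in which the bonds change, the electronic energy at B3LYP-D3(BJ)/def2-SVP in the gas phase is 17.9 kcal/mol above the minimum at the reactant end of the path, with C1-C7 at 2.43 Å (bond order 0.30).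

The point at 32% of that stretch is not the path's end: its energy stands 54.9 kcal/mol above the minimum at the product end of the path. The step as a whole has a reaction energy that comes to -37.0 kcal/mol between the minima at the two ends of the path, in electronic energy at B3LYP-D3(BJ)/def2-SVP in the gas phase. With the geometries unchanged, a better level, ωB97M-V/def2-TZVP, gives this step a reaction energy of -50.1 kcal/mol.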